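`COC(OC)[CH2:7][C:5](=[O:4])[N-:6][O:8][C:9](C)=O`

Start with the bonds that have to be made and broken. C7-N6 has to form, and C7-C5 and N6-O8 have to break: one bond made, two lost. Here is the reaction as drawn, with labels on the reacting atoms: `COC(OC)[CH2:7][C:5](=[O:4])[N-:6][O:8][C:9](C)=O>>COC(OC)[CH2:7][N:6]=[C:5]=[O:4].C[C:9](=O)[O-:8]`. As drawn, from left to right, this step is a Lossen rearrangement of an O-acyl hydroxamate anion to an isocyanate and a carboxylate ion.

Now read the left side with me. You are looking at an anion, and N6 is its anionic nitrogen. N6 is bonded to C5 and to O8. C5 is a carbonyl carbon, and it carries O4. O8 carries C9, the carbonyl carbon of the acetyl group. C7 is a methylene carbon, bonded to C5 on one side and on the other to the carbon with the two methoxy groups. That carbon keeps both methoxy groups and its bond to C7 on both sides of the arrow.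

Now cross the arrow. On the right, C7 is bonded to N6, and C5-N6 rises to a double bond, so C5 ends up bonded to N6 and O4 alone. O8 has gone off with C9 as a carboxylate ion. So C7 has to pass from C5 to N6, and N6 has to give up O8. Those are the bonds you will follow along the path, from the reactant end to the product end.

The structures have told you what they can, and the rest comes from the calculation. Unless something else is named, an energy here is an electronic energy at B3LYP-D3(BJ)/ma-def2-SVP (with p functions on hydrogen) in a conductor-like polarizable continuum model of water, and a barrier is counted from the minimum at the reactant end of the path; the geometries were optimised in that medium too. The charges are IAO charges and the bond orders are of Wiberg's kind, in the IAO basis.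

Keep your eye on C7-N6, C7-C5 and N6-O8: at 1% of the stretch of the path in which the bonds change the electronic energy at B3LYP-D3(BJ)/ma-def2-SVP (with p functions on hydrogen) in a conductor-like polarizable continuum model of water is 9.7 kcal/mol above the minimum at the reactant end of the path, with C7-N6 at 2.35 Å (bond order 0.03), C7-C5 at 1.56 Å (0.92), N6-O8 at 1.63 Å (0.80).

Where does the transition state lie? The transition state comes at 47% of the stretch of the path in which the bonds change. How far have the bond changes come there? Judged by how far the bond changes have come at the transition state, 51% on average (under 40% early, over 60% late), the transition state is central; the per cent of the stretch says where it lies on the way, which is another measure. How high does the climb to it go? The calculation gives a barrier in electronic energy above the minimum at the reactant end of the path at B3LYP-D3(BJ)/ma-def2-SVP (with p functions on hydrogen) in a conductor-like polarizable continuum model of water that comes to 29.8 kcal/mol. Beside it stands a barrier in electronic energy above the minimum at the reactant end of the path at ωB97M-V/def2-TZVP//B3LYP-D3(BJ)/ma-def2-SVP (with p functions on hydrogen) in a conductor-like polarizable continuum model of water that comes to 32.4 kcal/mol.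

Do N6-O8, C7-C5 and C7-N6 change together or one after the other? Along the path N6-O8 changes before C7-N6, and along the path N6-O8 changes before C7-C5. At the transition state, which has come further, N6-O8 or the two bonds at C7? N6-O8 is further along than C7-N6 at the transition state, and at the transition state, N6-O8 is further along than C7-C5. The path runs in one stage.

Return to C7-N6, C7-C5 and N6-O8 once again: at 96% of the stretch of the path in which the bonds change the electronic energy at B3LYP-D3(BJ)/ma-def2-SVP (with p functions on hydrogen) in a conductor-like polarizable continuum model of water is 6.9 kcal/mol below the minimum at the reactant end of the path, with C7-N6 at 1.53 Å (bond order 0.88), C7-C5 at 2.10 Å (0.07), N6-O8 at 2.72 Å (0.01). The point at 96% of that stretch is not the path's end: its energy stands 25.7 kcal/mol above the minimum at the product end of the path. The full step comes with a reaction energy in electronic energy between the minima at the two ends of the path at B3LYP-D3(BJ)/ma-def2-SVP (with p functions on hydrogen) in a conductor-like polarizable continuum model of water that comes to -32.6 kcal/mol.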